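`O=[C:5]=[C:4](Cl)Cl.CCC[C:7]#[C:9]C(F)(F)F`

Bonds to make: C4-C7 and C5-C9, in `O=[C:5]=[C:4](Cl)Cl.CCC[C:7]#[C:9]C(F)(F)F>>CCC[C:7]1=[C:9](C(F)(F)F)[C:5](=O)[C:4]1(Cl)Cl`. Two bonds form and none is drawn as breaking. C4-C5 drops to a single bond, and C9-C7 goes from triple to double as drawn. The two chlorines stay on C4, C5 keeps its oxygen, the propyl group stays on C7 and the trifluoromethyl group stays on C9. The product carries a four-membered ring.

As drawn, from left to right, this step is a [2+2] cycloaddition of a ketene with an alkyne to a cyclobutenone.

How high is the climb from the two separate molecules to the saddle point? And one saddle point can carry several numbers, all correct: which kind of energy, which level and which medium stand behind each of them?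

Pin down the convention before any number. Unless something else is named, barriers are counted from the separated molecules and given in electronic energy, in the gas phase, at ωB97M-V/def2-TZVP//B3LYP-D3(BJ)/def2-SVP. On that convention the calculation gives a 15.2 kcal/mol barrier above the separated molecules, in electronic energy at ωB97M-V/def2-TZVP//B3LYP-D3(BJ)/def2-SVP in the gas phase.

Now walk through the kinds of energy, starting from that bare electronic value. Next on the ladder comes a 15.3 kcal/mol barrier above the separated molecules, in electronic energy with zero-point energy at ωB97M-V/def2-TZVP//B3LYP-D3(BJ)/def2-SVP in the gas phase. The enthalpy rung has a 15.2 kcal/mol barrier above the separated molecules, in enthalpy at ωB97M-V/def2-TZVP//B3LYP-D3(BJ)/def2-SVP in the gas phase. Free energy is the next rung, and the harmonic treatment gives a 27.9 kcal/mol barrier above the separated molecules, in free energy (harmonic, 1 atm) at ωB97M-V/def2-TZVP//B3LYP-D3(BJ)/def2-SVP in the gas phase. Its counterpart on the method that made the geometries: going from electronic energy to free energy (harmonic, 1 atm) at B3LYP-D3(BJ)/def2-SVP in the gas phase raises the barrier, counted from the separated molecules, by 12.7 kcal/mol. Swapping the low modes to the Grimme treatment brings a 29.1 kcal/mol barrier above the separated molecules, in free energy (low modes after Grimme, 1 atm) at ωB97M-V/def2-TZVP//B3LYP-D3(BJ)/def2-SVP in the gas phase.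

The standard state of a dissolved species is the reference concentration at which its free energy is stated, conventionally unit molarity. On that footing the harmonic treatment gives a 26.0 kcal/mol barrier above the separated molecules, in free energy (harmonic, 1 M) at ωB97M-V/def2-TZVP//B3LYP-D3(BJ)/def2-SVP in the gas phase. The Grimme treatment on the same footing gives a 27.2 kcal/mol barrier above the separated molecules, in free energy (low modes after Grimme, 1 M) at ωB97M-V/def2-TZVP//B3LYP-D3(BJ)/def2-SVP in the gas phase.

Now hold the structures still and change the method. One set of structures, the saddle point and the minima on both sides as optimised at B3LYP-D3(BJ)/def2-SVP, gives a barrier in electronic energy above the separated molecules in the gas phase of 8.6 kcal/mol at B3LYP-D3(BJ)/def2-SVP, 11.6 kcal/mol at M06-2X/6-31G(d), 15.7 kcal/mol at M06-2X/def2-TZVP, 12.9 kcal/mol at ωB97X-D/def2-SVP and 15.2 kcal/mol at ωB97M-V/def2-TZVP. Next, each method against the one that made the geometries. With B3LYP-D3(BJ)/def2-SVP as the reference, M06-2X/6-31G(d)//B3LYP-D3(BJ)/def2-SVP gives a barrier, counted from the separated molecules, that is 3.0 kcal/mol higher, in electronic energy in the gas phase. Same comparison, with the bigger basis: with B3LYP-D3(BJ)/def2-SVP as the reference, M06-2X/def2-TZVP//B3LYP-D3(BJ)/def2-SVP gives a barrier, counted from the separated molecules, that is 7.1 kcal/mol higher, in electronic energy in the gas phase. And for the remaining method, with B3LYP-D3(BJ)/def2-SVP as the reference, ωB97X-D/def2-SVP//B3LYP-D3(BJ)/def2-SVP gives a barrier, counted from the separated molecules, that is 4.3 kcal/mol higher, in electronic energy in the gas phase.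

Last come the continuum models. For the first of them, going from the gas phase to a conductor-like polarizable continuum model of acetonitrile at B3LYP-D3(BJ)/def2-SVP, in electronic energy, lowers the barrier, counted from the separated molecules, by 2.2 kcal/mol. Swapping the model, going from the gas phase to the SMD (solvation model based on density) continuum model of acetonitrile at B3LYP-D3(BJ)/def2-SVP, in electronic energy, lowers the barrier, counted from the separated molecules, by 2.7 kcal/mol. And for the remaining medium, going from the gas phase to the SMD (solvation model based on density) continuum model of toluene at B3LYP-D3(BJ)/def2-SVP, in electronic energy, moves the barrier, counted from the separated molecules, by 0.7 kcal/mol: the two values count as about the same.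

Where does the step lead? The path ends with a reaction energy that comes to -52.8 kcal/mol between the minima at the two ends of the path, in electronic energy at ωB97M-V/def2-TZVP//B3LYP-D3(BJ)/def2-SVP in the gas phase. The geometry's own method shows a reaction energy that comes to -53.3 kcal/mol between the minima at the two ends of the path, in electronic energy at B3LYP-D3(BJ)/def2-SVP in the gas phase.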